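Two new bonds have to be made between `CC[C:9](C)=[N+:6]=[N-:5]` and `FC(F)(F)OC[C:1]#[CH:7]`, one from C9 and one from N5, and they must end on the two carbons of the triple bond, C1 and C7. Nothing has to leave: every atom of both molecules stays in the product. C9-N6 drops to a single bond, and C1-C7, drawn triple in the open chain, is drawn double in the ring. C9 carries a methyl and an ethyl group, and N5 is the end nitrogen of the chain C9, N6, N5. C1 carries a methylene group that bears the trifluoromethoxy group, whereas C7 carries a hydrogen.

These atoms can pair in two ways. On the path named substituted carbon at carbon, C9-C1 and N5-C7 form, and the product is `CC[C@:9]1(C)[N:6]=[N:5][CH:7]=[C:1]1COC(F)(F)F`. On the path named substituted carbon at nitrogen, C9-C7 and N5-C1 form, and the product is `CC[C@:9]1(C)[N:6]=[N:5][C:1](COC(F)(F)F)=[CH:7]1`. Each product holds a ring of five atoms. In one ring the methylene group stands on the ring carbon bonded to C9, and in the other on the ring carbon bonded to N5. The fork raises several questions. How far have the new bonds come at each transition state? How high is each barrier, and which pairing has the lower one? What sets the two saddle points apart?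

On each path the reacting atoms form a ring of five atoms at the transition state. Progress of a bond is read from its bond order, and the charges are IAO charges and the bond orders are of Wiberg's kind, in the IAO basis, at B3LYP-D3(BJ)/def2-SVP.

Take the substituted carbon at carbon path. C9-C1 stands at 26% of its change in bond order at the transition state of the substituted carbon at carbon path, and N5-C7 stands at 24% of its change in bond order. Does one of this pair stand apart from the other? C9-C1 and N5-C7 are about equally far along at the transition state of the substituted carbon at carbon path.

Now take the substituted carbon at nitrogen path, where C9 bonds to C7 and N5 bonds to C1. C9-C7 stands at 29% of its change in bond order at the transition state of the substituted carbon at nitrogen path, and N5-C1 stands at 18% of its change in bond order.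

Where do these structures stand on the way from the reactants to the products? The transition state is early in both paths.

How high do the two saddle points lie? Here unless the sentence names something else, read every energy as electronic energy at ωB97M-V/def2-TZVP on geometries from B3LYP-D3(BJ)/def2-SVP in the gas phase and every barrier as measured from the separated molecules. In the calculation, going from the substituted carbon at carbon path to the substituted carbon at nitrogen path lowers the barrier in electronic energy above the separated molecules at ωB97M-V/def2-TZVP//B3LYP-D3(BJ)/def2-SVP in the gas phase by 1.4 kcal/mol, from 9.6 kcal/mol to 8.2 kcal/mol. The substituted carbon at nitrogen path is favoured over the substituted carbon at carbon path, of the paths computed.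

Do the two ends of the paths differ? The two rings contain the same atoms in a different arrangement. The reaction energy in electronic energy between the separate, relaxed molecules of the two sides at ωB97M-V/def2-TZVP//B3LYP-D3(BJ)/def2-SVP in the gas phase on the substituted carbon at carbon path, -62.9 kcal/mol, and that on the substituted carbon at nitrogen path, -63.3 kcal/mol, are about the same.

The charges at the two saddle points are the next thing to compare. At the carbon end of the chain, the charge on C9 at the transition state of the substituted carbon at carbon path, 0.02 e, and that at the transition state of the substituted carbon at nitrogen path, 0.04 e, are about the same. At its nitrogen end, the charge on N5 at the transition state of the substituted carbon at nitrogen path, -0.13 e, is more negative than that at the transition state of the substituted carbon at carbon path, -0.10 e. The two alkyne carbons can be set beside each other in the same way. The saddle point of the one path shows C1 with a charge of -0.10 e at the transition state of the substituted carbon at carbon path and C7 with a charge of -0.22 e. The saddle point of the other shows C7 with a charge of -0.23 e at the transition state of the substituted carbon at nitrogen path and C1 with a charge of -0.08 e.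

The barriers can also be read with the method that optimised the geometries, and there the barrier in electronic energy above the separated molecules at B3LYP-D3(BJ)/def2-SVP in the gas phase on the substituted carbon at nitrogen path, 5.1 kcal/mol, is lower than that on the substituted carbon at carbon path, 6.2 kcal/mol.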